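What happens, bond by bond, when these two molecules meet?

Start from the drawing: `N#Cc1cccc([N:7]=[N+:2]=[N-:8])c1.C/[CH:6]=[CH:4]\[N+](=O)[O-]>>C[C@@H:6]1[N:8]=[N:2][N:7](c2cccc(C#N)c2)[C@@H:4]1[N+](=O)[O-]`. Partner A is `N#Cc1cccc([N:7]=[N+:2]=[N-:8])c1`, which bears N2, N7 and N8, and partner B is `C/[CH:6]=[CH:4]\[N+](=O)[O-]`, which bears C4 and C6. In partner A, N7 carries the benzene ring with its cyano group, N2 is the middle nitrogen with the formal positive charge, and N8 is the end nitrogen with the formal negative charge and no substituent. In partner B, C4 bears the nitro group and C6 bears the methyl group, and each of these two carbons also carries one hydrogen.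

Now compare the two sides of the arrow. N7-C4 forms and N8-C6 forms. C4-C6 drops to a single bond, and N7-N2 drops to a single bond. The product holds a ring of five atoms. As drawn, from left to right, this step is a 1,3-dipolar cycloaddition of an azide to an alkene.

What do the new bonds look like at the transition state? The optimised structure has N7-C4 at 2.16 Å and N8-C6 at 1.98 Å at the transition state. For scale, the finished ring has N7-C4 measuring 1.42 Å at the product end of the path and N8-C6 measuring 1.48 Å.

Lengths are one yardstick and bond orders are another: bond orders are Wiberg bond orders in the IAO basis and charges are IAO charges, at B3LYP-D3(BJ)/def2-SVP. Which of the two new bonds has come further? At the transition state, N8-C6 is further along than N7-C4, with N8-C6 with a bond order of 0.45 at the transition state and N7-C4 with a bond order of 0.32. In terms of progress, N8-C6 stands at 46% of its change in bond order, and N7-C4 stands at 31% of its change in bond order. And the bonds already present in the partners? The same structure has N7-N2 with a bond order of 1.39, C4-C6 with a bond order of 1.41 and N2-N8 with a bond order of 2.06.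

Where does this point lie between the two ends of the path? The saddle point is early, and along the path the bonds change in one stage.

Does either partner hand electrons to the other on the way there? Looking at the frontier orbitals, the gap from the HOMO of partner B to the LUMO of partner A at B3LYP-D3(BJ)/def2-SVP, 6.1 eV, is larger than the gap from the HOMO of partner A to the LUMO of partner B at B3LYP-D3(BJ)/def2-SVP, 4.5 eV. The charges on the two partners come to a net charge of 0.00 e on partner A at the transition state and a net charge of 0.00 e on partner B at the transition state.

How high is the climb? Unless something else is named, an energy here is a free energy (harmonic, 1 M) at B3LYP-D3(BJ)/def2-TZVP on geometries from B3LYP-D3(BJ)/def2-SVP in the gas phase and a barrier is counted from the complex of the two partners. On that footing the calculation gives a barrier of 26.1 kcal/mol at B3LYP-D3(BJ)/def2-TZVP//B3LYP-D3(BJ)/def2-SVP in the gas phase, in free energy (harmonic, 1 M), above the complex of the two partners.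

What does it cost to bend each partner into shape, and what comes back when they interact? Here, the electronic distortion energy of partner A at B3LYP-D3(BJ)/def2-SVP in the gas phase, 24.7 kcal/mol, is larger than that of partner B, 10.0 kcal/mol. The 24.7 kcal/mol of electronic energy to distort partner A, the 10.0 kcal/mol of electronic energy to distort partner B and the electronic interaction energy of -22.4 kcal/mol between them add up to the barrier of 12.3 kcal/mol in electronic energy above the separated molecules at B3LYP-D3(BJ)/def2-SVP in the gas phase.

Where does the step end? The computed path closes with a reaction energy of -10.1 kcal/mol at B3LYP-D3(BJ)/def2-TZVP//B3LYP-D3(BJ)/def2-SVP in the gas phase, in free energy (harmonic, 1 M), between the minima at the two ends of the path. For steps of this kind the more reliable ωB97M-V/def2-TZVP puts the reaction energy about 11 kcal/mol lower than B3LYP-D3(BJ)/def2-TZVP does, which would make it about -21 kcal/mol in free energy for this step.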